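I start with what sits on the reacting atoms. The reaction as drawn is `C/[C:7](N)=[N:2]\[N:1](C)[C:4](=O)O>>C[C:7](N)(/[N:2]=[N:1]/C)[C:4](=O)O`. C7 carries a methyl group and an amino group, and it is double-bonded to N2. N2 is joined to N1. N1 carries a methyl group and the carboxyl group, through C4. On the other side, C7 holds the carboxyl group, and the two nitrogens are doubly bonded.

So I commit to this: the carboxyl group moves from N1 to C7. C4-C7 forms. N1-C4 breaks. N1-N2 rises to a double bond, and C7-N2 drops to a single bond. The reacting atoms form a ring of four atoms at the transition state.

What would one expect from these structures? The forecaster reasoned that the amide-like conjugation between N1 and the carboxyl group would be lost and that the product would lie above the reactant. It concluded that the transition state should therefore be late, with the new bond largely formed and the old one largely gone. The forecaster reasoned that the migrating carbon would have to bend its substituents with poor overlap, and that this cost would add to the climb toward the product in the barrier. The forecaster expected the breaking bond to lead, since it argued that this bond would have to lengthen before the carbon could reach over. It expected both bonds to change across a single transition state with no intermediate, so it concluded that the path would run in one stage.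

Now I walk the path. What follows is electronic energy at B3LYP-D3(BJ)/def2-SVP in the gas phase wherever nothing else is named, with each barrier counted from the minimum at the reactant end of the path. Bond orders are Wiberg bond orders in the IAO basis and charges are IAO charges. I keep my eye on C4-C7 and N1-C4. At 3% of the stretch of the path in which the bonds change the electronic energy at B3LYP-D3(BJ)/def2-SVP in the gas phase is 38.1 kcal/mol above the minimum at the reactant end of the path, with C4-C7 at 2.45 Å (bond order 0.03), N1-C4 at 1.39 Å (1.07).

Where does the transition state lie? The transition state lies at 37% of the stretch of the path in which the bonds change.

How high is it? The saddle point comes out with a barrier of 68.3 kcal/mol in electronic energy above the minimum at the reactant end of the path at ωB97M-V/def2-TZVP//B3LYP-D3(BJ)/def2-SVP in the gas phase. The path itself has a barrier of 69.4 kcal/mol in electronic energy above the minimum at the reactant end of the path at B3LYP-D3(BJ)/def2-SVP in the gas phase. The blind forecast of 39.0 kcal/mol for the barrier in electronic energy above the minimum at the reactant end of the path at B3LYP-D3(BJ)/def2-SVP in the gas phase was 30.4 kcal/mol too low.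

On the position of the saddle point: the blind forecast that the transition state would be late does not hold: the two forming and breaking bonds have made 39% of their change in bond order at the transition state, on average: by that measure (under 40% early, over 60% late) it is early; where it lies on the way, in per cent of the stretch, is another measure.

Do C4-C7 and N1-C4 change together or one after the other? C4-C7 reaches half of its change at 37% of the stretch of the path in which the bonds change, and N1-C4 reaches half of its change at 50% of that stretch. At the transition state, N1-C4 is less advanced than C4-C7. The blind forecast that N1-C4 would change before C4-C7 along the path is one that the numbers lean against: they put C4-C7 ahead, though not by enough on every measure for a firm call. As for the shape of the path, the forecast that the path would run in one stage holds: along the path the bonds change in one stage.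

I go back to C4-C7 and N1-C4 once more. At 51% of the stretch of the path in which the bonds change the electronic energy at B3LYP-D3(BJ)/def2-SVP in the gas phase is 62.4 kcal/mol above the minimum at the reactant end of the path, with C4-C7 at 1.73 Å (bond order 0.72), N1-C4 at 1.64 Å (0.58).

The point at 51% of that stretch is not the path's end: its energy stands 37.9 kcal/mol above the minimum at the product end of the path. The calculation reports a reaction energy in electronic energy between the minima at the two ends of the path at B3LYP-D3(BJ)/def2-SVP in the gas phase that comes to 24.5 kcal/mol.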